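Start with the atoms around the reacting centres in `C/[N:3]=[C:6](\C)[O:2][c:5]1ccccc1C(=O)C(F)(F)F>>C[N:3]([C:6](C)=[O:2])[c:5]1ccccc1C(=O)C(F)(F)F`. N3 carries a methyl group and is drawn double-bonded to C6. C6 carries another methyl group and is bonded to O2. O2 links C6 to the ring carbon C5, and the ring carbon next to C5 bears the trifluoroacetyl group. Across the arrow the aryl ring moves from O2 to N3: C5-N3 forms and C5-O2 breaks, while O2-C6 rises to a double bond and C6-N3 drops to a single bond. As drawn, from left to right, this step is a Chapman rearrangement.

What should such a move cost? The forecaster pictured N3 attacking C5 while the old bond to O2 gives way. It reasoned that the ring would have to take up negative charge at C5. It expected the trifluoroacetyl group to pass that charge through the ring onto its own oxygen. That should ease the migration, but the tight geometry and the disturbed ring should still exact a price.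

And where should the step end? The forecaster reasoned that the new carbon-oxygen double bond and the amide linkage would be worth more than the carbon-nitrogen double bond and the aryl ether linkage of the reactant. It expected the neighbouring trifluoroacetyl group to twist the nitrogen and trim part of that gain.

How high is the barrier, then? Energies are given in electronic energy at ωB97M-V/def2-TZVP//B3LYP-D3(BJ)/def2-SVP in the gas phase, unless something else is named, and a barrier is counted from the reactant at its lowest located minimum. The calculation arrives at a 30.4 kcal/mol barrier in electronic energy above the reactant at its lowest located minimum at ωB97M-V/def2-TZVP//B3LYP-D3(BJ)/def2-SVP in the gas phase. The blind forecast of 31.0 kcal/mol for the barrier in electronic energy above the reactant at its lowest located minimum at ωB97M-V/def2-TZVP//B3LYP-D3(BJ)/def2-SVP in the gas phase lies 0.6 kcal/mol over the calculated value and counts as a hit.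

From where else can the count begin? A second starting point stands beside the first, and from it the calculation holds a 30.4 kcal/mol barrier in electronic energy above the minimum at the reactant end of the path at ωB97M-V/def2-TZVP//B3LYP-D3(BJ)/def2-SVP in the gas phase.

What do other levels make of the same saddle point? On the geometries optimised at B3LYP-D3(BJ)/def2-SVP, the saddle point's and those of the minima on both sides, the barrier in electronic energy above the reactant at its lowest located minimum in the gas phase comes to 30.2 kcal/mol at B3LYP-D3(BJ)/def2-SVP, 29.7 kcal/mol at ωB97X-D/6-311+G(d,p), 29.3 kcal/mol at ωB97X-D/def2-SVP and 30.4 kcal/mol at ωB97M-V/def2-TZVP. Two of these can be set against the level of the geometries. Set against B3LYP-D3(BJ)/def2-SVP, ωB97X-D/6-311+G(d,p)//B3LYP-D3(BJ)/def2-SVP moves the barrier, counted from the reactant at its lowest located minimum, by 0.4 kcal/mol, which counts as about the same, both in electronic energy in the gas phase. Likewise, set against B3LYP-D3(BJ)/def2-SVP, ωB97X-D/def2-SVP//B3LYP-D3(BJ)/def2-SVP moves the barrier, counted from the reactant at its lowest located minimum, by 0.8 kcal/mol, which counts as about the same, both in electronic energy in the gas phase.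

What remains is where the step leads. The path delivers a reaction energy of -17.6 kcal/mol in electronic energy between the minima at the two ends of the path at ωB97M-V/def2-TZVP//B3LYP-D3(BJ)/def2-SVP in the gas phase. The calculation also holds a reaction energy of -18.0 kcal/mol in electronic energy between the minima at the two ends of the path at B3LYP-D3(BJ)/def2-SVP in the gas phase. Another count yields a reaction energy of -17.7 kcal/mol in electronic energy between the separate, relaxed molecules of the two sides at ωB97M-V/def2-TZVP//B3LYP-D3(BJ)/def2-SVP in the gas phase. The blind forecast of -17.0 kcal/mol for the reaction energy in electronic energy between the separate, relaxed molecules of the two sides at ωB97M-V/def2-TZVP//B3LYP-D3(BJ)/def2-SVP in the gas phase lies 0.7 kcal/mol over the calculated value and counts as a hit.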